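The groups at the reacting atoms can be read off the reaction as drawn: `Clc1cccc(-c2ccc[n:2]c2)c1.C[C:5](=[O:4])[O:8][OH:3]>>Clc1cccc(-c2ccc[n+:2]([O-:3])c2)c1.C[C:5]([OH:4])=[O:8]`. As drawn, from left to right, this step is an oxidation of a pyridine at nitrogen to its N-oxide by a peracid.

On the left stand two molecules. The first is a six-membered pyridine ring with N2 as its one nitrogen. N2 bears no hydrogen and no substituent, and its two neighbours in the ring are carbons that each carry a hydrogen. One of these neighbours is joined to the ring carbon that bears the aryl group, a six-membered carbon ring with a chlorine meta to the link. The second molecule is the peracid. Its C5 bears a methyl group, a doubly bonded O4 and a singly bonded O8. O8 is joined to O3, and O3 carries H3, the one hydrogen of the peroxy acid group.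

On the right stand two molecules as well. The first is the oxide of the starting pyridine: O3 sits on N2, with a formal positive charge on N2 and a formal negative charge on O3. The second is acetic acid, in which C5 bears O8 as its carbonyl oxygen and O4 as its hydroxyl oxygen, with the former H3 on O4.

The new bonds on the product side are N2-O3 and H3-O4. The bonds that are gone are O3-O8 and O3-H3. O3 passes from O8 to N2, and H3 passes from O3 to O4. At C5, the bond C5-O4 drops to a single bond and O8-C5 rises to a double bond.

Reaction energies are differences between the separate, relaxed molecules of the two sides; the energies are electronic, in the gas phase; both levels are run on one set of geometries, from B3LYP-D3(BJ)/def2-SVP. At B3LYP-D3(BJ)/def2-SVP this step's reaction energy is -25.5 kcal/mol; at B3LYP-D3(BJ)/def2-TZVP it is -24.7 kcal/mol: the reaction energy shifts by +0.8 kcal/mol. For this class (58 counted steps), shifts run from +0.8 kcal/mol to +1.5 kcal/mol in eight cases of ten, with a median of +0.9 kcal/mol; this step, one of those counted, lies at the lower end of that span. With a further step of this class in hand, the reaction energy at B3LYP-D3(BJ)/def2-TZVP is estimated as the one at B3LYP-D3(BJ)/def2-SVP plus 0.9 kcal/mol, with a margin of 0.6 kcal/mol (how far the span above reaches from its median); what the margin covers is the shift's spread among the counted steps, not the error of either level. On this step: -25.5 kcal/mol plus 0.9 kcal/mol gives -24.6 kcal/mol, against -24.7 kcal/mol at B3LYP-D3(BJ)/def2-TZVP, a gap of 0.1 kcal/mol, inside the margin.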